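Take the bonds that have to be made and broken in `CO[C@H:4]([CH:9]=[O:8])[CH3:7]>>[O+:8]#[C-:9].CO[CH:4]=[CH2:7].[H][H]`: H9-H7 forms, while C9-H9, C7-H7 and C4-C9 break. Where do those atoms sit in the reactant? C4 carries the methoxy group and is bonded to both C7 and C9. C9 is the aldehyde carbon and holds H9, and H7 stands on the methyl carbon C7. What remains on the right? C4-C7 rises to a double bond in `C=COC`, and C9-O8 rises to a triple bond. C9 and O8 leave as `[C-]#[O+]`, and the two hydrogens leave as `[H][H]`. So one molecule becomes three.

This is one reaction step, with one saddle point between two minima. At that saddle point, five of the six named atoms form a ring, and a bond that changes lies outside it. You find those structures by optimising at B3LYP-D3(BJ)/def2-SVP in gas phase. Every other level you meet here is a single point on those geometries.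

Now for the open questions. How high is the barrier at each level? How wide a spread do the levels give for this one saddle point? The level is B3LYP-D3(BJ)/def2-SVP in the gas phase and the energies are given in electronic energy, unless something else is named; a barrier is counted from the minimum at the reactant end of the path.

Begin with the dispersion term: at B3LYP-D3(BJ)/def2-SVP, in electronic energy, the D3(BJ) dispersion term lowers the barrier, counted from the minimum at the reactant end of the path, by 1.4 kcal/mol. Next, take the two remaining levels one at a time. Here is the step to the Minnesota level: going from B3LYP-D3(BJ)/def2-SVP to M06-2X/def2-TZVP//B3LYP-D3(BJ)/def2-SVP, in electronic energy in the gas phase, raises the barrier, counted from the minimum at the reactant end of the path, by 5.5 kcal/mol. Then comes the last level: going from B3LYP-D3(BJ)/def2-SVP to ωB97M-V/def2-TZVP//B3LYP-D3(BJ)/def2-SVP, in electronic energy in the gas phase, raises the barrier, counted from the minimum at the reactant end of the path, by 5.5 kcal/mol.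

Where, then, does the barrier itself stand? Keeping the structures of the saddle point and of the minima on both sides as B3LYP-D3(BJ)/def2-SVP gave them, the barrier in electronic energy above the minimum at the reactant end of the path in the gas phase is 72.2 kcal/mol at B3LYP-D3(BJ)/def2-SVP, 73.6 kcal/mol at B3LYP/def2-SVP, 77.7 kcal/mol at M06-2X/def2-TZVP and 77.7 kcal/mol at ωB97M-V/def2-TZVP.

Now turn to the two ends of the path. What separates the minima? The geometry's own level gives a 40.2 kcal/mol reaction energy in electronic energy between the minima at the two ends of the path at B3LYP-D3(BJ)/def2-SVP in the gas phase. Its counterpart from the single point with the dispersion term removed is a 38.6 kcal/mol reaction energy in electronic energy between the minima at the two ends of the path at B3LYP/def2-SVP//B3LYP-D3(BJ)/def2-SVP in the gas phase. Next comes a 35.2 kcal/mol reaction energy in electronic energy between the minima at the two ends of the path at M06-2X/def2-TZVP//B3LYP-D3(BJ)/def2-SVP in the gas phase. Finally, you have a 35.2 kcal/mol reaction energy in electronic energy between the minima at the two ends of the path at ωB97M-V/def2-TZVP//B3LYP-D3(BJ)/def2-SVP in the gas phase.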